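What could the forecaster see, and what stayed hidden from it? It saw the structures, the bonds that change, the level and the medium. It saw no number of the calculation. The reaction is drawn as `[CH2:3]=[O+:8][O-:9].C[C:6](C)=[CH:7]C=O>>C[C:6]1(C)[CH2:3][O:8][O:9][C@@H:7]1C=O`. As drawn, from left to right, this step is a 1,3-dipolar cycloaddition of a carbonyl oxide to an alkene. Partner A is `[CH2:3]=[O+:8][O-:9]`, which bears C3, O8 and O9, and partner B is `C[C:6](C)=[CH:7]C=O`, which bears C6 and C7. Two bonds form, C3-C6 and O9-C7. C3-O8 and C6-C7 each drop to a single bond. C6 carries two methyl groups and C7 carries the formyl group. The product holds a ring of five atoms with two oxygens side by side.

What can be reasoned from that alone? The forecaster reasoned that a dipole of this kind would be highly reactive and that the barrier above the complex would be low. The forecaster expected partner B to be electron-poor. It reasoned that the terminal oxygen O9 would then attack the alkene readily. It mistakenly thought the formyl group on C7 would favour the O9-C7 bond, though that group makes the far carbon, C6, the electrophilic end of the alkene. The forecaster thought the two methyl groups on C6 would hamper the approach of C3. On the forecaster's reasoning, one would then expect O9-C7 to be the shorter forming bond at the saddle point and C3-C6 the long one. The forecaster reasoned that the weak pi bonds of the dipole would be barely disturbed at the saddle point, and it expected an early transition state.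

Each of those claims can now be tested, and the height of the climb comes before the rest. A height means little until its terms are named. What follows is electronic energy with zero-point energy at ωB97M-V/def2-TZVP on geometries from B3LYP-D3(BJ)/def2-SVP in the gas phase wherever nothing else is named, with each barrier counted from the complex of the two partners. On those terms the calculation arrives at a barrier in electronic energy with zero-point energy above the complex of the two partners at ωB97M-V/def2-TZVP//B3LYP-D3(BJ)/def2-SVP in the gas phase that comes to 4.1 kcal/mol. The blind forecast of 6.5 kcal/mol for the barrier in electronic energy with zero-point energy above the complex of the two partners at ωB97M-V/def2-TZVP//B3LYP-D3(BJ)/def2-SVP in the gas phase lies 2.4 kcal/mol over the calculated value.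

What lies at the far end of the path? Next comes a reaction energy of -56.9 kcal/mol in electronic energy with zero-point energy between the minima at the two ends of the path at ωB97M-V/def2-TZVP//B3LYP-D3(BJ)/def2-SVP in the gas phase.

A barrier is a single figure, and a sceptic wants to see what stands behind it. What does the saddle-point shape cost each partner? The electronic distortion energy of partner A at B3LYP-D3(BJ)/def2-SVP in the gas phase, 4.7 kcal/mol, is larger than that of partner B, 3.1 kcal/mol. And what do the partners get back from each other once they are bent into that shape? Their contact brings an electronic interaction energy of -13.5 kcal/mol between the two distorted partners at the transition state at B3LYP-D3(BJ)/def2-SVP in the gas phase. How do the frontier orbitals of the separate partners face each other? The gap from the HOMO of partner A to the LUMO of partner B at B3LYP-D3(BJ)/def2-SVP, 5.0 eV, is larger than the gap from the HOMO of partner B to the LUMO of partner A at B3LYP-D3(BJ)/def2-SVP, 4.2 eV.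

Does anything interrupt the path between the two ends? Along the path the bonds change in one stage.

The lengths need a yardstick, and the finished ring gives one. The product has a C3-C6 distance of 1.55 Å at the product end of the path and an O9-C7 distance of 1.42 Å. Now the saddle point itself, one bond at a time. The optimised structure has a C3-C6 distance of 2.33 Å at the transition state. The forecast of 2.45 Å for C3-C6 is 0.12 Å longer than the calculated value and counts as a hit. The other new bond stands at an O9-C7 distance of 2.44 Å. The forecast of 2.05 Å for O9-C7 is 0.39 Å shorter than the calculated value. The guess that O9-C7 would be the shorter forming bond does not hold.

One thing is still open: where on the path does the saddle point stand? Answering that takes a measure of bonding, and the measure must be defined. The bond orders are of Wiberg's kind, in the IAO basis and the charges are IAO charges, at B3LYP-D3(BJ)/def2-SVP. The new bonds show a bond order of 0.24 for C3-C6 at the transition state and a bond order of 0.15 for O9-C7. The two old double bonds of the drawing stand in the same structure with a bond order of 1.41 for C3-O8 and a bond order of 1.56 for C6-C7. C3-C6 has covered 22% of the way to its product bond order, and O9-C7 has covered 14% of the way to its product bond order. The two forming bonds have made 18% of their change in bond order on average. As to the place of the saddle point on the path, the blind forecast that the transition state would be early holds: this is an early transition state.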